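The forecaster looked at `N=[CH2:9].C=[CH:5][O:1]N>>C=[CH2:5].[H]/N=[CH:9]\[O:1]N` and pictured a hydride shift to an alkene carbon coupled to a heteroatom migration. Partner A is `[CH2:9]=N`, which bears H9 and C9, and partner B is `C=[CH:5][O:1]N`, which bears O1 and C5. Reading the drawing for my own notes: C5 is double-bonded to a methylene end and single-bonded to O1, and O1 bears the amino group. C9 is double-bonded to nitrogen and bears H9. C5-H9 and O1-C9 form; C9-H9 and C5-O1 break. The hydrogen H9 and the oxygen O1 trade places between the two carbons, and the reacting atoms C9, H9, C5 and O1 form a ring of four atoms at the transition state. The products are `C=C` and `[H]/N=C\ON`.

The forecaster reasoned that orbital overlap would be poor in such a four-center arrangement. It expected this poor overlap to raise the barrier. The amino group on oxygen was thought to make O1 a better leaving group from C5. The forecaster assumed that the imine nitrogen could accept electron density as C9 lost hydride character, which is probably mistaken, since that nitrogen would help hydride leave by donating its lone pair. On the forecaster's assumptions, both effects should trim the barrier relative to a purely hydrocarbon analogue, but neither should do so dramatically. From these pulls it guessed one value for the barrier.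

The forecaster reasoned that a hydrogen transfer through four centers would be roughly symmetric at the saddle point. It expected C9-H9 to be clearly stretched beyond a normal carbon-hydrogen bond yet still unbroken. Oxygen migration should trail the hydrogen motion somewhat, so O1-C9 should still be long. The forecaster assumed a reaction close to thermoneutral with both exchanges at a like stage, and it expected a central transition state.

Now the calculation, starting with the energies. Energies are given in electronic energy at M06-2X/def2-TZVP//B3LYP-D3(BJ)/def2-SVP in the gas phase, unless something else is named, and a barrier is counted from the complex of the two partners. Next comes the cost of deforming each partner, along with what the two win back from each other. The 38.3 kcal/mol of electronic energy to distort partner A, the 48.0 kcal/mol of electronic energy to distort partner B and the electronic interaction energy of -7.0 kcal/mol between them add up to the barrier of 79.3 kcal/mol in electronic energy above the separated molecules at B3LYP-D3(BJ)/def2-SVP in the gas phase. The electronic distortion energy of partner A at B3LYP-D3(BJ)/def2-SVP in the gas phase, 38.3 kcal/mol, is smaller than that of partner B, 48.0 kcal/mol. For the reaction as drawn, the calculation has a 95.6 kcal/mol barrier in electronic energy above the complex of the two partners at M06-2X/def2-TZVP//B3LYP-D3(BJ)/def2-SVP in the gas phase. The blind forecast of 46.0 kcal/mol for the barrier in electronic energy above the complex of the two partners at M06-2X/def2-TZVP//B3LYP-D3(BJ)/def2-SVP in the gas phase lies 49.6 kcal/mol under the calculated value. Over the whole step there is a reaction energy in electronic energy between the minima at the two ends of the path at M06-2X/def2-TZVP//B3LYP-D3(BJ)/def2-SVP in the gas phase that comes to -7.6 kcal/mol. At this level and between these minima, the step is more downhill than the nearly thermoneutral reaction the forecaster assumed.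

Then the frontier orbitals of the two molecules on their own. Partner A has the HOMO of partner A at -7.3 eV at B3LYP-D3(BJ)/def2-SVP and the LUMO of partner A at -0.4 eV at B3LYP-D3(BJ)/def2-SVP. Partner B has the HOMO of partner B at -6.2 eV at B3LYP-D3(BJ)/def2-SVP and the LUMO of partner B at 1.1 eV at B3LYP-D3(BJ)/def2-SVP. Which pairing of filled and empty orbital sits closer in energy? The gap from the HOMO of partner A to the LUMO of partner B at B3LYP-D3(BJ)/def2-SVP, 8.4 eV, is larger than the gap from the HOMO of partner B to the LUMO of partner A at B3LYP-D3(BJ)/def2-SVP, 5.8 eV.

Now the geometry. The breaking bond C9-H9 runs from a C9-H9 distance of 1.11 Å at the reactant end of the path to a C9-H9 distance of 1.50 Å at the transition state. The forecast of 1.40 Å for C9-H9 is 0.10 Å shorter than the calculated value and counts as a hit. The forming bond O1-C9 stands at an O1-C9 distance of 1.82 Å in the optimised structure, on its way to an O1-C9 distance of 1.36 Å at the product end of the path. The blind forecast of 1.95 Å for O1-C9 at the transition state is 0.13 Å longer than the calculated value and counts as a hit. For the remaining two bonds the saddle point has a C5-H9 distance of 1.27 Å and a C5-O1 distance of 1.65 Å. C5-H9 ends at a C5-H9 distance of 1.09 Å at the product end of the path, and C5-O1 starts from a C5-O1 distance of 1.35 Å at the reactant end of the path.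

Bond orders give a second reading of the same saddle point. Charges are IAO charges and bond orders are Wiberg bond orders in the IAO basis, at B3LYP-D3(BJ)/def2-SVP. Among the forming bonds, the bond order of C5-H9 at the transition state, 0.57, is larger than that of O1-C9, 0.43. Among the breaking bonds, the bond order of C5-O1 at the transition state, 0.62, is larger than that of C9-H9, 0.32. By both distance and bond order, H9 has moved further toward C5 than in the roughly symmetric transfer the forecaster expected. The charges on the migrating hydrogen and on the carbon receiving it come next. H9 carries 0.11 e on H9 at the reactant end of the path and 0.08 e on H9 at the transition state. C5 carries 0.08 e on C5 at the reactant end of the path and -0.04 e on C5 at the transition state.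

How far has each bond come? C5-H9 has covered 60% of the way to its product bond order, and O1-C9 has covered 41% of the way to its product bond order. C9-H9 has covered 66% of the way to its product bond order, and C5-O1 has covered 44% of the way to its product bond order. C5-H9 is further along than O1-C9 at the transition state. At the transition state, O1-C9 is less advanced than C9-H9. The four forming and breaking bonds have made 53% of their change in bond order on average at the transition state. The calculation also gives a synchronicity of 0.87 at the transition state, and the path has a single stage. As to the place of the saddle point along the path, the blind forecast that the transition state would be central holds: the transition state is central.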